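Two bonds have to be made in `CC(C)(C)[CH:2]=[N+:1]=[N-:7].C[C:8]#[CH:6]>>CC(C)(C)[C@@H:2]1[N:1]=[N:7][C:8](C)=[CH:6]1`: C2-C6 forms at one end of the diazo unit and N7-C8 forms at the other. In the same step, C2-N1 drops to a single bond, C6-C8 drops from a triple to a double bond, and C2, N1, N7, C8 and C6 close into a five-membered ring. The alkyne `[CH:6]#[C:8]C` brings C6, its terminal carbon, and C8, the carbon that bears the methyl group.

The comparison changes one group and nothing else. The tert-butyl member starts from `CC(C)(C)[CH:2]=[N+:1]=[N-:7]`, the methoxycarbonyl member starts from `COC(=O)[CH:2]=[N+:1]=[N-:7]`, and both meet the same alkyne. The varied group stands on C2, an atom that gains a bond in this step: it is attached directly to a reacting atom. N7 lies two bonds from C2, through N1, and C6 and C8 belong to the other molecule.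

What does exchanging one group for the other do to the barrier? What happens at the transition state to the bond growing from C2, and what happens to N7-C8, at the opposite end of the ring? How is charge spread over the four atoms that take part in the new bonds? And where does the step end?

The energies need a convention: energies are given in electronic energy at ωB97M-V/def2-TZVP//B3LYP-D3(BJ)/def2-SVP in the gas phase and a barrier is counted from the separated molecules, unless something else is named. In the calculation, from the methoxycarbonyl member to the tert-butyl member the barrier in electronic energy above the separated molecules at ωB97M-V/def2-TZVP//B3LYP-D3(BJ)/def2-SVP in the gas phase goes down by 5.3 kcal/mol, from 20.2 kcal/mol to 14.9 kcal/mol. Read a second way, the barrier in electronic energy above the separated molecules at B3LYP-D3(BJ)/def2-SVP in the gas phase for the methoxycarbonyl member, 16.4 kcal/mol, is higher than that for the tert-butyl member, 11.4 kcal/mol.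

Now to each transition state. In both, the reacting atoms form a ring of five atoms, and the methoxycarbonyl member has its carbonyl group s-trans, with its oxygen on the side of its bond to C2 away from the double bond C2-N1. The charges are IAO charges and the bond orders are of Wiberg's kind, in the IAO basis, at B3LYP-D3(BJ)/def2-SVP. Along the path, the transition state is early in both members.

The varied group stands on C2, and the bond to take up next is the new one at that atom. For this bond, C2-C6 at the transition state of the tert-butyl member, 2.26 Å, is longer than that bond at the transition state of the methoxycarbonyl member, 2.20 Å. Across the ring, N7-C8 at the transition state of the methoxycarbonyl member, 2.28 Å, is shorter than that bond at the transition state of the tert-butyl member, 2.36 Å.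

The charges on the four atoms come next, beginning at the substituted carbon. On C2 itself, the charge on C2 at the transition state of the methoxycarbonyl member, -0.17 e, is more negative than that at the transition state of the tert-butyl member, -0.13 e. At N7, the charge on N7 at the transition state of the methoxycarbonyl member, -0.07 e, is more positive than that at the transition state of the tert-butyl member, -0.12 e. For C6, the methoxycarbonyl member shows -0.24 e on C6 at the transition state of the methoxycarbonyl member, and the tert-butyl member shows -0.26 e on C6 at the transition state of the tert-butyl member. At C8, the charge on C8 at the transition state of the methoxycarbonyl member, -0.04 e, and that at the transition state of the tert-butyl member, -0.05 e, are about the same.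

At the end of the path the ring stands complete, and the reaction energy in electronic energy between the separate, relaxed molecules of the two sides at ωB97M-V/def2-TZVP//B3LYP-D3(BJ)/def2-SVP in the gas phase for the methoxycarbonyl member, -47.9 kcal/mol, is higher than that for the tert-butyl member, -59.2 kcal/mol.

Does the N7-C8 distance at the transition state go along with the barrier in this pair?

In this pair the lower barrier in electronic energy above the separated molecules at ωB97M-V/def2-TZVP//B3LYP-D3(BJ)/def2-SVP in the gas phase goes with the longer N7-C8 distance at the transition state.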